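The structures as drawn: `CCOc1ccc(/C=C/C(=O)N/N=c2/[nH][n:9]cc3ccccc23)cc1.[CH3:2][Cl:1]>>CCOc1ccc(/C=C/C(=O)N/N=c2/[nH][n+:9]([CH3:2])cc3ccccc23)cc1.[Cl-:1]`. The substrate holds a six-membered ring with two adjacent nitrogens, fused to a benzene ring. N9 is the nitrogen of that pair that carries no hydrogen. One neighbour of N9 is the other ring nitrogen, which bears a hydrogen, and the second is a ring carbon that also bears a hydrogen. The long side chain, with its amide group, its carbon-carbon double bond and its ethoxy-substituted benzene ring, is attached at the ring carbon beyond that other nitrogen. In the chloromethane, C2 carries three hydrogens and Cl1. The change drawn is a halide displacement at carbon by the ring nitrogen of a pyridine-type heteroarene. On the right of the drawing, N9 bears the methyl group and a formal positive charge, and Cl1 is a chloride anion. So N9-C2 forms and C2-Cl1 breaks.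

How high is the barrier of this step? Which kind of energy stands behind that number, and from where is it counted? To fix the terms, the zero is the isolated molecules, in gas-phase electronic energy, save where noted. The neural network potential OrbMol v2 gave both energies and geometries. For the saddle point of this step, the calculation yields a 36.4 kcal/mol barrier, in electronic energy, above the separate molecules. A single starting conformer underlies the barrier.

What becomes of that figure in free energy? The treatment of low modes after Grimme gives each vibration an entropy between that of a harmonic oscillator and that of a free rotor, nearer the rotor the softer the vibration, while zero-point energy and enthalpy stay harmonic. On the scale of free energy (298 K and 1 atm, low modes treated after Grimme), the barrier from the separate molecules stands 12.0 kcal/mol above its value in electronic energy. That puts the climb at a 48.4 kcal/mol barrier, in free energy, above the separate molecules.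

And from where is the climb counted, the two molecules apart or the two lying together? Counting from the complex of the two partners instead of the isolated molecules adds 2.0 kcal/mol to the electronic barrier. That second count comes to a 38.4 kcal/mol barrier, in electronic energy, above the partners' complex. In free energy, the same saddle point stands at a 41.7 kcal/mol barrier, in free energy, above the complex of the two partners. The potential mimics ωB97M-V with def2-TZVPD.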